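The forecaster could see the drawing of the reaction, the bonds that change, the level of theory and the medium, and it could see no number from the calculation. The reaction as drawn is `C[CH:3]([C:9](N)=O)[CH2:8][NH:2][CH:6]=[CH2:5]>>C[CH:3]=[CH2:8].[H]/[N:2]=[CH:6]\[CH2:5][C:9](N)=O`.

Read the left side first. C3 carries a methyl group, the carboxamide carbon C9 and the methylene carbon C8. C8 is joined to N2, and N2 bears a vinyl group made of C6 and the terminal carbon C5. The right side holds two molecules: a small alkene built from the methyl group, C3 and C8, and an imine in which N2 is doubly bonded to C6 while C5 holds the carboxamide carbon. One new bond forms, C9-C5. Two bonds break, C3-C9 and C8-N2. C3-C8 rises to a double bond, N2-C6 rises to a double bond, and C6-C5 drops to a single bond. At the transition state the reacting atoms C9, C3, C8, N2, C6 and C5 form a ring of six atoms.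

The forecaster reasoned that electrons would shift around that ring as C9 passed from C3 to C5. It reasoned that moving a carbon between two ends should cost more than moving a hydrogen. The forecaster argued that C9 would have to be bonded in part to C3 and C5 at once, with poor overlap and a distorted amide carbon. Some help was expected from the amide group and from the lone pair on N2. The forecaster thought that the lone pair should push electron density toward C5, and that the carbonyl could ease the charge or radical character on C9. The forecaster concluded with one figure for the barrier. The forecaster reasoned that two sigma bonds and the vinyl pi bond would be lost while one sigma bond and two pi bonds would be gained. The forecaster concluded that the saddle point should be central. It also expected the breaking C3-C9 bond to be stretched at that point, and it expected the forming C9-C5 bond to be slightly longer still.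

Now to the calculation, and to the energies. The level is ωB97M-V/def2-TZVP//B3LYP-D3(BJ)/def2-SVP in the gas phase and the energies are given in electronic energy, unless something else is named; a barrier is counted from the minimum at the reactant end of the path. Keeping the structures of the saddle point and of the minima on both sides as B3LYP-D3(BJ)/def2-SVP gave them, the barrier in electronic energy above the minimum at the reactant end of the path in the gas phase is 80.4 kcal/mol at B3LYP-D3(BJ)/def2-SVP, 85.3 kcal/mol at M06-2X/def2-TZVP and 86.3 kcal/mol at ωB97M-V/def2-TZVP. The blind forecast of 45.0 kcal/mol for the barrier in electronic energy above the minimum at the reactant end of the path at ωB97M-V/def2-TZVP//B3LYP-D3(BJ)/def2-SVP in the gas phase came out 41.3 kcal/mol too low. The step as a whole carries a reaction energy in electronic energy between the minima at the two ends of the path at ωB97M-V/def2-TZVP//B3LYP-D3(BJ)/def2-SVP in the gas phase that comes to 16.4 kcal/mol.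

The saddle point is the next thing to look at, and the amide carbon is the place to start. The old bond to that carbon shows a C3-C9 distance of 1.54 Å at the reactant end of the path and a C3-C9 distance of 2.22 Å at the transition state. The forecast of 2.10 Å for C3-C9 came out 0.12 Å too short, which counts as a hit. The new bond from the amide carbon shows a C9-C5 distance of 1.53 Å at the product end of the path and a C9-C5 distance of 1.76 Å at the transition state. The forecast of 2.20 Å for C9-C5 came out 0.44 Å too long. Set beside each other, C9-C5 at the transition state, 1.76 Å, is shorter than C3-C9, 2.22 Å. The remaining bond that breaks joins the methylene carbon to the nitrogen, and it shows a C8-N2 distance of 1.45 Å at the reactant end of the path and a C8-N2 distance of 1.70 Å at the transition state.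

Next comes the bonding itself. The charges are IAO charges and the bond orders are of Wiberg's kind, in the IAO basis, at B3LYP-D3(BJ)/def2-SVP. The three bonds that form or break show a bond order of 0.66 for C9-C5 at the transition state, a bond order of 0.37 for C3-C9 and a bond order of 0.68 for C8-N2. The bond order of C3-C9 at the transition state, 0.37, is smaller than that of C8-N2, 0.68. The three bonds that shift in order around the ring show a bond order of 1.25 for C3-C8 at the transition state, a bond order of 1.44 for N2-C6 and a bond order of 1.24 for C6-C5.

How far has each bond come? C9-C5 has made 69% of its change in bond order, and C3-C9 has made 61% of its change in bond order. C8-N2 has made 33% of its change in bond order. C9-C5 is further along than C8-N2 at the transition state, and C3-C9 is further along than C8-N2 at the transition state. Along the path C9-C5 changes before C8-N2, and the path has a single stage. The three forming and breaking bonds have made 54% of their change in bond order on average at the transition state. The blind forecast that the transition state would be central holds: the saddle point is central.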